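`Cl[C:2]([CH:9]=[CH2:7])=[CH2:5].N#CCOC(=O)[CH:3]=[CH2:8]>>N#CCOC(=O)[C@H:3]1[CH2:5][C:2](Cl)=[CH:9][CH2:7][CH2:8]1`

`F[C:2]([CH:9]=[CH2:7])=[CH2:5].N#CCOC(=O)[CH:3]=[CH2:8]>>N#CCOC(=O)[C@H:3]1[CH2:5][C:2](F)=[CH:9][CH2:7][CH2:8]1`

Read from left to right, both reactions drawn here are of one class: each is a Diels-Alder reaction.

The chloro member and the fluoro member share one partner, `[CH2:8]=[CH:3]C(=O)OCC#N`: an alkene with the two carbons C3 and C8, where C3 bears an ester group whose alcohol part is a methylene carrying a cyano group. Each member joins this alkene to a four-carbon diene, the chain C5, C2, C9, C7. The same changes run through both reactions. C7-C8 forms and C5-C3 forms, and the drawing holds no bond that breaks. C2-C5, C7-C9 and C8-C3 each drop to a single bond, and C9-C2 rises to a double bond. The one group that differs is the halogen on C2: a chlorine atom in the chloro member, a fluorine atom in the fluoro member. C2 forms no new bond to a further atom; it stands next to C5, which takes up the new bond to C3. Each product is a six-membered carbocycle with the ring atoms C3, C5, C2, C9, C7 and C8, and its ring double bond is C9-C2. The halogen stays on C2 and the ester group on C3.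

No lower barrier is named where the two lie within 1.0 kcal/mol; the zero of both barriers is the separated molecules; the barriers are told in electronic energy, in the gas phase; the geometries come from B3LYP-D3(BJ)/def2-SVP for both levels. The chloro member comes to a barrier of 15.0 kcal/mol at M06-2X/def2-TZVP, the fluoro member to one of 16.0 kcal/mol: 1.0 kcal/mol apart, and so too close to call. At ωB97M-V/def2-TZVP, the chloro member has a barrier of 16.0 kcal/mol and the fluoro member one of 17.3 kcal/mol; between the two lies a gap of 1.3 kcal/mol, the chloro member being the lower. With the change of level the chloro member's barrier moves by +1.0 kcal/mol and the fluoro member's by +1.3 kcal/mol; with its sign, as the fluoro member's barrier less the chloro member's, the gap reads +1.0 kcal/mol and then +1.3 kcal/mol: a move of 0.3 kcal/mol. Over 3,577 counted pairs, made of 3,821 reactions of this class, 0.8 kcal/mol is the median size of a barrier's move and 0.2 kcal/mol that of a gap's; eight of ten gaps move by 0.3 kcal/mol or less; the order that is called at M06-2X/def2-TZVP, in 1,957 pairs, stands at ωB97M-V/def2-TZVP in 1,832, is turned round in none and is too close to call in 125; this pair is one of those counted. Should a further pair of this class come up, take the gap at M06-2X/def2-TZVP as the estimate of the gap at ωB97M-V/def2-TZVP, usually to within 0.3 kcal/mol; a single barrier is another matter: its median move, 0.8 kcal/mol, is at least twice the gap's, 0.2 kcal/mol; how true either level is lies outside these numbers. For this pair the gap's move is 0.3 kcal/mol: within the 0.3 kcal/mol of eight in ten; the order of the two is too close to call at M06-2X/def2-TZVP and called at ωB97M-V/def2-TZVP, with the chloro member the lower.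

How often such an estimate holds was counted on some computed cases of the class; for further cases it may hold less often.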